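The same two molecules stand at the head of both paths, and what differs is which nitrogen meets which carbon. They are `CC[N:9]=[N+:8]=[N-:1]` and `CCC[C:4]#[C:5]C`. In the first, an ethyl group sits on N9, N8 in the middle carries the formal positive charge, and the terminal N1 carries the formal negative charge. In the second, C4 and C5 share the triple bond, C4 bears a propyl group and C5 a methyl group. Each end of the nitrogen chain has to find a carbon, and two pairings exist.

Path 1 pairs them this way: `CC[N:9]=[N+:8]=[N-:1].CCC[C:4]#[C:5]C>>CCC[c:4]1[n:1][n:8][n:9](CC)[c:5]1C`. N9-C5 forms, N1-C4 forms, and the ethyl-bearing nitrogen ends up bonded to the methyl-bearing carbon. Path 2 swaps the pairing: `CC[N:9]=[N+:8]=[N-:1].CCC[C:4]#[C:5]C>>CCC[c:4]1[n:9](CC)[n:8][n:1][c:5]1C`. Here N9-C4 forms, N1-C5 forms, and the ethyl-bearing nitrogen ends up bonded to the propyl-bearing carbon. Each path makes two new bonds, and each closes a ring of five atoms out of N1, N8, N9, C4 and C5. Three questions stay open. How do the two new bonds stand against each other at each transition state? What barrier does each path show? Does anything set the two transition states apart?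

Start with the bonds, and with the yardstick for how far each has come: bond orders are Wiberg bond orders in the IAO basis, at B3LYP-D3(BJ)/def2-SVP. On path 1 the reacting atoms form a ring of five atoms at the transition state, and the two contacts differ in length: N9-C5 at the transition state of path 1, 2.23 Å, is longer than N1-C4, 2.16 Å. Does the distance tell which bond has come further? N1-C4 and N9-C5 are about equally far along at the transition state of path 1.

Path 2 has its own ring of five atoms at the transition state, with the pairing swapped: N9-C4 at the transition state of path 2, 2.22 Å, is longer than N1-C5, 2.18 Å. And the progress of these two bonds? At the transition state of path 2, N1-C5 and N9-C4 are about equally far along.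

Next comes the height of each barrier. For this and all later energies, the setting, unless another is named: electronic energy, ωB97M-V/def2-TZVP//B3LYP-D3(BJ)/def2-SVP, the gas phase, with a barrier measured from the separated molecules. Both paths leave the same pair of molecules, and their barriers can stand side by side. The barrier in electronic energy above the separated molecules at ωB97M-V/def2-TZVP//B3LYP-D3(BJ)/def2-SVP in the gas phase on path 1, 21.0 kcal/mol, and that on path 2, 20.9 kcal/mol, are about the same.

How wide is the gap between them? The barrier in electronic energy above the separated molecules at ωB97M-V/def2-TZVP//B3LYP-D3(BJ)/def2-SVP in the gas phase of path 2 and that of path 1 lie 0.1 kcal/mol apart, which counts as about the same. Is there a verdict between the two pairings? Path 2 and path 1 lie too close to name a winner.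

Where do the saddle points stand on the way from the starting molecules to the ring? The transition state is early in both paths. And how do the two paths compare in what their forming bonds have done by then? The two paths are about the same in the mean share of their change in bond order that the two forming bonds have made and the synchronicity, all at the transition state.

The products differ as the pairings do. Path 1 leads to `CCCc1nnn(CC)c1C`, and path 2 to `CCCc1c(C)nnn1CC`; each ring holds three nitrogens and two carbons, with the ethyl group on a ring nitrogen and the propyl and methyl groups on the ring carbons. What reaction energy does each path come to? The reaction energy in electronic energy between the separate, relaxed molecules of the two sides at ωB97M-V/def2-TZVP//B3LYP-D3(BJ)/def2-SVP in the gas phase on path 1, -74.0 kcal/mol, and that on path 2, -74.3 kcal/mol, are about the same.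

One question remains: how do the two barriers stand with the method that supplied the geometries? The barrier in electronic energy above the separated molecules at B3LYP-D3(BJ)/def2-SVP in the gas phase on path 1, 15.4 kcal/mol, and that on path 2, 15.4 kcal/mol, are about the same.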